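For the step `CC[C:7]#[N+:6][CH2-:3].C1CC1[CH:8]=[CH2:2]>>CC[C:7]1=[N:6][CH2:3][C@@H:8](C2CC2)[CH2:2]1`, how high is the barrier at each level of theory at hand, and how far does each value lie from the value at the level where the geometry was found?

Two bonds have to be made, C7-C2 and C3-C8. No bond breaks outright, N6-C7 drops from a triple to a double bond, and C2-C8 drops to a single bond. C7 carries the ethyl group and is joined to N6, which is joined in turn to the methylene carbon C3, so the chain C7, N6, C3 offers two carbon ends to the alkene. In the alkene, C2 is the terminal methylene carbon and C8 bears the cyclopropyl group. C7 therefore binds C2, and C3 binds C8. The product, `CCC1=NC[C@@H](C2CC2)C1`, holds a five-membered ring with one nitrogen in it, and the cyclopropane ring stands intact as a substituent on that ring.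

As drawn, from left to right, this step is a 1,3-dipolar cycloaddition of a nitrile ylide to an alkene.

The structures alone give no height for the barrier. How high is the saddle point at the level of the geometry? What does each other level give for that same saddle point, and for the reaction energy? How far does each barrier lie from the first value?

The saddle point and the minima on both sides were optimised at B3LYP-D3(BJ)/def2-SVP, in the gas phase; every other level here is a single point on those geometries. The setting, unless another is named: electronic energy, B3LYP-D3(BJ)/def2-SVP, the gas phase, with a barrier measured from the separated molecules.

The calculation finds a barrier of 4.7 kcal/mol at B3LYP-D3(BJ)/def2-SVP in the gas phase, in electronic energy, above the separated molecules, the value for the geometry's own level. A single point on the same structures yields a barrier of 9.9 kcal/mol at B3LYP/6-31G(d)//B3LYP-D3(BJ)/def2-SVP in the gas phase, in electronic energy, above the separated molecules. The next single point comes to a barrier of 10.9 kcal/mol at B3LYP/def2-SVP//B3LYP-D3(BJ)/def2-SVP in the gas phase, in electronic energy, above the separated molecules. Two single points remain, and the first of them gives a barrier of 5.4 kcal/mol at M06-2X/6-31G(d)//B3LYP-D3(BJ)/def2-SVP in the gas phase, in electronic energy, above the separated molecules. The other one stands at a barrier of 6.8 kcal/mol at M06-2X/6-311+G(d,p)//B3LYP-D3(BJ)/def2-SVP in the gas phase, in electronic energy, above the separated molecules.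

Now the other end of the path, the product against the separated reactants. The geometry's own level gives a -71.1 kcal/mol reaction energy at B3LYP-D3(BJ)/def2-SVP in the gas phase, in electronic energy, between the separate, relaxed molecules of the two sides. The single point that opened the barriers gives a -67.5 kcal/mol reaction energy at B3LYP/6-31G(d)//B3LYP-D3(BJ)/def2-SVP in the gas phase, in electronic energy, between the separate, relaxed molecules of the two sides. Its neighbour in that sequence comes to a -64.3 kcal/mol reaction energy at B3LYP/def2-SVP//B3LYP-D3(BJ)/def2-SVP in the gas phase, in electronic energy, between the separate, relaxed molecules of the two sides. The third single point yields a -81.1 kcal/mol reaction energy at M06-2X/6-31G(d)//B3LYP-D3(BJ)/def2-SVP in the gas phase, in electronic energy, between the separate, relaxed molecules of the two sides. The fourth closes the series with a -76.0 kcal/mol reaction energy at M06-2X/6-311+G(d,p)//B3LYP-D3(BJ)/def2-SVP in the gas phase, in electronic energy, between the separate, relaxed molecules of the two sides.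

The shifts in the barrier complete the answer, taken in the same sequence of levels. To begin, from B3LYP-D3(BJ)/def2-SVP to B3LYP/6-31G(d)//B3LYP-D3(BJ)/def2-SVP the barrier, counted from the separated molecules, rises by 5.2 kcal/mol; both barriers are in electronic energy in the gas phase. Next in line, from B3LYP-D3(BJ)/def2-SVP to B3LYP/def2-SVP//B3LYP-D3(BJ)/def2-SVP the barrier, counted from the separated molecules, rises by 6.2 kcal/mol; both barriers are in electronic energy in the gas phase. For the third single point, from B3LYP-D3(BJ)/def2-SVP to M06-2X/6-31G(d)//B3LYP-D3(BJ)/def2-SVP the barrier, counted from the separated molecules, moves by 0.7 kcal/mol: the two values count as about the same; both barriers are in electronic energy in the gas phase. Finally, from B3LYP-D3(BJ)/def2-SVP to M06-2X/6-311+G(d,p)//B3LYP-D3(BJ)/def2-SVP the barrier, counted from the separated molecules, rises by 2.1 kcal/mol; both barriers are in electronic energy in the gas phase.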